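In the reaction as drawn, `C[C:9](=[CH2:4])[CH-:2][N+:7]#[C:1]C1CCCC1>>C[C:9]1=[CH:2][N:7]=[C:1](C2CCCC2)[CH2:4]1`, a cyclopentyl group sits on C1 and a methyl group on C9. As drawn, from left to right, this step is a 1,5-electrocyclisation of a C-vinyl nitrile ylide. The reactant is an open chain of five atoms carrying these two groups. C4 is a methylene end, double-bonded to C9. C9 is joined to C2, a carbon with one hydrogen and the formal negative charge. C2 is joined to N7, which carries the formal positive charge and a triple bond to C1. The two ends of that chain, C4 and C1, are the atoms that meet. C1-C4 forms and closes the chain. C9-C4 drops to a single bond, C2-C9 rises to a double bond, and the triple bond C1-N7 becomes a double bond. The product has no formal charges and holds a new five-membered ring of four carbons and one nitrogen. In it C1 bears C4 in place of its third bond to N7, and C4 is a ring methylene between C1 and C9. Counted from the reactant at its lowest located minimum: electronic energies, gas phase, geometries from B3LYP-D3(BJ)/def2-SVP throughout. From B3LYP/def2-SVP to B3LYP-D3(BJ)/def2-SVP this step's barrier goes from 14.4 kcal/mol to 13.9 kcal/mol: by -0.5 kcal/mol. That move has a median of -0.8 kcal/mol in its class (73 steps computed alike) and runs from -1.5 kcal/mol to -0.2 kcal/mol in eight of ten: this step lies inside that span. For a next step of this class computed alike: add the class's median to the barrier at B3LYP/def2-SVP and allow for 0.7 kcal/mol: in eight of ten or more of these steps the sum lay that near the barrier at B3LYP-D3(BJ)/def2-SVP. 0.5 kcal/mol is this step's miss with nothing added, 0.3 kcal/mol its miss with the median added (14.4 kcal/mol gives 13.6 kcal/mol, against 13.9 kcal/mol at B3LYP-D3(BJ)/def2-SVP); the second is within the allowance. This step does not belong to the 73 steps counted.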